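`COC(=O)[C:8]1=[CH:7][CH:3]=[CH:5]C1.C[CH:9]=[O:2]>>COC(=O)[C@:8]12C[C@H:5]([CH:3]=[CH:7]1)[O:2][C@H:9]2C`

`C[C:8]1=[CH:7][CH:3]=[CH:5]C1.C[CH:9]=[O:2]>>C[C@@:8]12C[C@@H:5]([CH:3]=[CH:7]1)[O:2][C@@H:9]2C`

One class holds both reactions shown: taken from left to right as drawn, either one is a hetero-Diels-Alder reaction of a diene with a heterodienophile.

The methoxycarbonyl member and the methyl member share acetaldehyde on the left-hand side, its carbon C9 doubly bonded to O2. Each member also has on that side a substituted cyclopentadiene: a five-membered carbon ring with the double bonds C8-C7 and C3-C5, the single bond C7-C3 between them, and a methylene carbon linking C5 to C8. The right-hand side of each member holds one bicyclic molecule. Its six-membered ring runs through C8, C7, C3, C5, O2 and C9, and the methylene carbon bridges C5 and C8. C8-C9 and C5-O2 are the two bonds that form. No link between two atoms is gone. C9-O2, C8-C7 and C3-C5 each drop to a single bond, and C7-C3 rises to a double bond. The one group that is changed is the substituent on C8: a methoxycarbonyl group in the methoxycarbonyl member, a methyl group in the methyl member. On both sides of each member this group sits directly on C8, an atom whose bonds change: on the left-hand side at one end of the ring's diene unit, on the right-hand side at the ring atom bonded to C9.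

The four reaction energies are computed at B3LYP-D3(BJ)/def2-SVP for the gas phase; the four numbers rest on the structures optimised at B3LYP-D3(BJ)/def2-SVP, on which the harmonic frequencies are computed at the same level; lower means further towards the negative; at 1.0 kcal/mol or less apart, two reaction energies are too close to call; a reaction energy is, for both members, the difference between the separate, relaxed molecules of the two sides, left-hand side subtracted from right-hand side; each free energy is that of ideal gases at 1 atm and 298.15 K; where two molecules become one, the free motion of two is traded for vibration in one, and the entropy so lost puts the reaction energy in free energy above the electronic one.

In electronic energy, -4.2 kcal/mol is computed as the reaction energy of the methoxycarbonyl member, -7.5 kcal/mol as that of the methyl member; the methyl member's reaction energy is the lower of the two, by 3.3 kcal/mol.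

The reaction energies in free energy are 14.7 kcal/mol (the methoxycarbonyl member) and 11.9 kcal/mol (the methyl member); the difference comes to 2.8 kcal/mol, and the lower value belongs to the methyl member.

Run the methyl member's reaction forwards and the methoxycarbonyl member's backwards, on paper: the energy of that exchange is the methyl member's reaction energy less the methoxycarbonyl member's.

On going from electronic energy to free energy the reaction energy of the methoxycarbonyl member shifts by +18.9 kcal/mol, the one of the methyl member by +19.4 kcal/mol; the difference was -3.3 kcal/mol and becomes -2.8 kcal/mol: a change of 0.5 kcal/mol.

In this class, where 479 pairs of 470 reactions are counted, the median shift of a reaction energy is 18.9 kcal/mol in size, the median change of a difference 0.3 kcal/mol; eight in ten differences change by 0.7 kcal/mol or less; a lower member is named in electronic energy in 337 pairs; in free energy that member stays lower in 317, gives way in none, and the call is too close in 20; this pair is part of that count.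

Looking ahead to the next pair of this class, take the difference as it stands in electronic energy and use that value in free energy: eight pairs out of ten stay within 0.7 kcal/mol; of the 337 ranked pairs the ranking survives in 317; single reaction energies are shifted at least twice as much, 18.9 kcal/mol against 0.3 kcal/mol in the median; the counts compare one setting with the other and give no verdict on the harmonic treatment.

Carried over unchanged, this pair's difference would be off by 0.5 kcal/mol, within the 0.7 kcal/mol allowed; and the methyl member keeps the lower reaction energy from electronic energy to free energy.

How often such an estimate holds was counted on some computed cases of the class; for further cases it may hold less often.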